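What could the forecaster see? It could see the drawn structures, the bonds that change, the level and the medium. It could see no number of the calculation, neither a barrier nor a single length at the saddle point.

The reaction as drawn is `CN(C)C(=O)c1cc(Cl)cc(c1O)Nc1c(N([C:4](=[O:3])[O:1][C:6]([CH3:2])(C)C)[C@H](CC)c2sccc2)c(=O)c1=O>>C([C@@H](N([C:4](=[O:1])[OH:3])c1c(c(=O)c1=O)Nc1c(c(C(=O)N(C)C)cc(Cl)c1)O)c1cccs1)C.C[C:6](=[CH2:2])C`. Read left to right, the step is a loss of isobutene from a tert-butyl carbamate.

Which bonds must change? O1-C6 breaks, C2-H2 breaks and O3-H2 forms, so H2 passes from a methyl carbon of the tert-butyl group to the carbonyl oxygen. C4-O3 falls to a single bond and C4-O1 becomes double. C6-C2 becomes a double bond in the isobutene. The nitrogen on C4 also carries a ring of four carbons with two carbonyl groups.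

What should the transition state look like? The forecaster reasoned that nothing charged could separate in the gas phase. It expected the whole event to stay inside one ring-shaped array. The forecaster expected that array to be strongly polarized. It reasoned that the tertiary centre C6 would carry positive charge well. It pictured a tert-butyl cation paired with a carbamate anion. Cleavage of O1-C6 should run ahead of the proton transfer, with that bond strongly stretched. O3 should be a strong base in so polarized a state. The forecaster expected this basic oxygen to draw H2 close.

How high should the barrier be? The forecaster assumed this step would need high temperatures. It thought the ring on the nitrogen would make the carbamate a better leaving group. It thought the same ring would make O3 somewhat less basic. The net effect should be a modest lowering of the barrier. The forecaster judged that the free energy correction would change little.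

How high is the step in the calculation? The origin of both energies and geometries is OrbMol v2, a neural network potential. The potential imitates ωB97M-V in def2-TZVPD. A small network taught on like steps at the potential's target DFT level adjusted the electronic energies and left the geometries unchanged. The zero is the path's first minimum, in gas-phase free energy (1 atm, 298 K, low modes after Grimme). The balance of the step is an 8.4 kcal/mol reaction energy from one end of the path to the other, with the products together as one complex. For the climb itself the calculation gives a 31.2 kcal/mol barrier. The blind guess of 33.0 kcal/mol for the barrier turned out 1.8 kcal/mol too high. A single starting conformer stands behind the barrier.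

How far has O1-C6 stretched? The computed structures have an O1-C6 separation of 1.48 Å at the reactant end of the path and O1-C6 measuring 2.33 Å in the transition state. For this bond, the forecast of 2.40 Å for O1-C6 was 0.07 Å too long.

What do the bonds around C4 and C6 look like at the saddle point? The bond orders are Wiberg values, by GFN2-xTB. The optimised structure has O1-C6 with a bond order of 0.12 in the transition structure, beside C4-O3 with a bond order of 1.38 and C4-O1 with a bond order of 1.45. Next to them stands C6-C2 with a bond order of 1.37.

And H2? Its two bonds appear with C2-H2 with a bond order of 0.57 and O3-H2 with a bond order of 0.24. In lengths, the bond to carbon gives C2-H2 of length 1.09 Å in the path's first minimum and C2-H2 measuring 1.23 Å at the saddle. The bond to oxygen gives O3-H2 measuring 0.98 Å at the path's end and O3-H2 measuring 1.46 Å at the transition state. The forecast of 1.30 Å for O3-H2 lay 0.16 Å too short. The drawing leaves out a hydrogen bond from a hydrogen on nitrogen to O1, present at all three points. The correction enters the electronic energy only, and the thermal terms are the potential's own.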